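In `CC(C)C[C:7]1=[CH:1][C:8](C)(C)[S:5][CH:2]=[CH:6]1>>CC(C)C/[C:7]([CH:1]=[C:8](C)C)=[CH:6]/[CH:2]=[S:5]`, two methyl groups sit on C8, the saturated ring carbon, and C8 is bonded to S5 and C1. The step drawn here, read from left to right, is a six-electron ring opening of a 2H-thiopyran, in which the bond from sulfur to the saturated ring carbon breaks, to an open-chain thiocarbonyl compound with a cis middle double bond. The reactant is a six-membered ring of five carbons and one sulfur atom. S5 has two single bonds, one to C8 and one to C2, and carries no further group. The ring holds two carbon-carbon double bonds, C1-C7 and C6-C2, and the single bond C7-C6 links them. An isobutyl group stands on C7, the carbon between C1 and C6. C1, C2 and C6 each bear one hydrogen atom. S5-C8 breaks, and the ring opens at that point. S5-C2 rises to a double bond. C1-C7 drops to a single bond, and C8-C1 rises to a double bond. C6-C2 drops to a single bond, and C7-C6 rises to a double bond. In the open-chain product, S5 is a terminal sulfur atom bonded to C2 alone, and C8 bears its two methyl groups and has lost its bond to sulfur. The class here is one where one molecule passes through the saddle point; the barriers stand above the reactant at its lowest located minimum, and B3LYP-D3(BJ)/def2-SVP supplied energies, geometries and harmonic frequencies, for an ideal gas at 298.15 K and 1 atm. From electronic to Gibbs free energy a barrier adds three changes: zero-point energy, thermal enthalpy, and entropy times minus the temperature. For this step the calculation gives 22.5 kcal/mol in electronic energy and 20.6 kcal/mol in free energy: its correction is -1.9 kcal/mol. A lone molecule gives up neither its translation nor much of its rotation on the way up, so the entropy term stays small: -0.6 kcal/mol. The corrections of 290 counted steps of the class have a median of -1.6 kcal/mol; four fifths lie from -2.0 kcal/mol to -1.2 kcal/mol; the step told here lies inside that range. Take 1.6 kcal/mol off a further step's electronic barrier to estimate its barrier in free energy; of the class's counted steps at least four in five lay within the margin, 0.4 kcal/mol. Applied here the rule yields 20.9 kcal/mol, the calculation 20.6 kcal/mol; that leaves 0.3 kcal/mol, which is inside the margin. This step's electronic barrier is better taken from ωB97M-V/def2-TZVP, which on the same geometries gives 30.5 kcal/mol.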